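The problem concerns the fragmentation `O=[C:7](O)[CH2:6][NH:3][OH:9]>>[NH:3]=[CH2:6].O=[C:7](O)[OH:9]`, in which one molecule, `O=C(O)CNO`, gives the two molecules `C=N` and `O=C(O)O`. How high is the barrier of this step, and what is its reaction energy? The convention for the answer is this: barriers are counted from the reactant as the data set optimised it on its own; unless something else is named they are given in electronic energy, in the gas phase, at B3LYP-D3/TZVP. The RGD1 data set reports no path followed from this saddle point at a DFT level; it assigned the saddle point to this reaction with a trained classifier; the energies, at B3LYP-D3/TZVP, are the set's own, and the bond orders and charges are ours, at B3LYP-D3(BJ)/def2-SVP on the set's geometries.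

The solution begins with the drawn structures. In the reactant the carboxyl carbon C7 is bonded to the methylene carbon C6, C6 to the nitrogen N3, and N3 to the hydroxyl oxygen O9. In the products O9 sits on C7, which now carries three oxygen atoms, and the two-atom unit of C6 and N3 stands alone with a double bond. Three bonds therefore change as drawn: C7-O9 forms, C6-C7 breaks, and N3-O9 breaks. Alongside these, C6-N3 rises to a double bond. The four atoms C7, C6, N3 and O9 are joined in a chain in the reactant, and the new bond joins the two outer atoms of that chain, so the reacting atoms at the saddle point make a ring of four.

What does such a ring cost? The forecaster reasoned that a small cyclic arrangement of this kind would align the reacting electrons poorly. It reasoned that the oxygen lone pair would have to attack C7 while two other bonds of the same ring are being stretched. The forecaster thought that the carboxyl carbon should accept the incoming oxygen readily, and that a weak nitrogen-oxygen bond and a comfortable product side should bring some relief. The forecaster concluded that a neutral gas-phase process with no acid or base to assist should nonetheless need a high barrier.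

For this case the calculation gives a barrier in electronic energy at B3LYP-D3/TZVP in the gas phase (above the reactant as the data set optimised it on its own) that comes to 63.4 kcal/mol. On the height of the barrier: the blind forecast of 58.0 kcal/mol for the barrier in electronic energy at B3LYP-D3/TZVP in the gas phase (above the reactant as the data set optimised it on its own) came out 5.4 kcal/mol too low. The balance between the two sides is a reaction energy in electronic energy at B3LYP-D3/TZVP in the gas phase (between the molecules of the two sides, each as the data set optimised it on its own) that comes to -10.4 kcal/mol. For the back reaction the calculation gives a reverse barrier in electronic energy at B3LYP-D3/TZVP in the gas phase (above the separate products, each as the data set optimised it on its own) that comes to 73.8 kcal/mol.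

The next question is the geometry of the four-membered ring. The forecaster expected the carbon-carbon bond to be strongly stretched at the saddle point, and it expected the new carbon-oxygen contact to be long there. The forecaster pictured the nitrogen-oxygen bond as elongated as well.

The calculated saddle point shows 1.79 Å for C7-O9 and 1.80 Å for C6-C7 and 1.93 Å for N3-O9 at the transition state. On the forming bond: the forecast of 1.95 Å for C7-O9 came out 0.16 Å too long. On the breaking carbon-carbon bond: the forecast of 2.10 Å for C6-C7 came out 0.30 Å too long.

Distances alone do not say how much bonding remains, and for that a definition is needed: by bond order is meant the Wiberg bond order in the IAO basis, by charge the IAO charge, at B3LYP-D3(BJ)/def2-SVP on the data set's geometries. In the ring the calculation finds a bond order of 0.47 for C7-O9 at the transition state and a bond order of 1.32 for C6-N3. Of the two breaking bonds, the bond order of N3-O9 at the transition state, 0.48, is smaller than that of C6-C7, 0.57. On how far each bond has come: C7-O9 has made 45% of its change in bond order at the transition state, C6-C7 has made 40% of its change in bond order, and N3-O9 has made 52% of its change in bond order. Over the set, the three forming and breaking bonds have made 45% of their change in bond order on average, and the transition state is central. The charges at the two atoms that become bonded are 0.60 e on C7 at the transition state and -0.54 e on O9.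

In short: a barrier of 63.4 kcal/mol in electronic energy at B3LYP-D3/TZVP in the gas phase (above the reactant as the data set optimised it on its own); a reaction energy of -10.4 kcal/mol in electronic energy at B3LYP-D3/TZVP in the gas phase (between the molecules of the two sides, each as the data set optimised it on its own).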